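`C[C:5]([CH3:1])=[C:4](c1ccoc1)[CH:2]=[O:6]`

Two methyl groups sit on C5, and a furan ring and a formyl group sit on its neighbour C4, in the reaction `C[C:5]([CH3:1])=[C:4](c1ccoc1)[CH:2]=[O:6]>>C[C:5](=[CH2:1])/[C:4](c1ccoc1)=[CH:2]\[OH:6]`. As drawn, from left to right, this step is a [1,5] sigmatropic shift of hydrogen from a methyl group, cis to the carbonyl group, to the oxygen of an enone or enal, giving a dienol. In the reactant `C[C:5]([CH3:1])=[C:4]([CH:2]=[O:6])c1ccoc1`, C1 is one of the two methyl carbons on C5, and H1 is one of the three hydrogens on C1. C5 and C4 share the carbon-carbon double bond, while C2 and O6 share the carbonyl double bond; the chain C5, C4, C2, O6 is conjugated and carries C1 at its C5 end. The furan ring is attached to C4 through a carbon that has no bond to the ring oxygen, and C2 carries one hydrogen. H1 passes from C1 to O6: the H1-C1 bond breaks and the H1-O6 bond forms. C1-C5 rises to a double bond, C5-C4 drops to a single bond, C4-C2 rises to a double bond, and C2-O6 drops to a single bond. The product `[CH2:1]=[C:5](C)/[C:4](=[CH:2]\[OH:6])c1ccoc1` bears a methylene end at C1 and a hydroxyl group at O6. The geometries come from B3LYP-D3(BJ)/def2-SVP; the barriers, electronic energies in the gas phase, count from the reactant at its lowest located minimum. The barrier of this step: 26.1 kcal/mol at B3LYP/def2-SVP; 26.0 kcal/mol at B3LYP-D3(BJ)/def2-SVP; the move, -0.1 kcal/mol. Among the 225 steps of its class computed alike the median move is -0.3 kcal/mol; between -0.6 kcal/mol and +0.2 kcal/mol lie eight of ten: this step lies inside that span. Little comes from the class's median move, -0.3 kcal/mol, so look to the allowance; what carries over to a next step computed alike is the barrier at B3LYP/def2-SVP plus the class's median, with an allowance of 0.5 kcal/mol, as an estimate of the barrier at B3LYP-D3(BJ)/def2-SVP: no fewer than eight of ten counted steps lay within the allowance. With nothing added this step's barriers at B3LYP/def2-SVP and at B3LYP-D3(BJ)/def2-SVP lie 0.1 kcal/mol apart; the sum comes to 25.8 kcal/mol with the median, 0.2 kcal/mol away: within the allowance; here the barrier at B3LYP/def2-SVP taken as it is lies nearer than the sum. This step belongs to the 225 steps counted.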